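Two molecules react in this step: `C[N-:9][N+:4]#[C:8]c1ccc([N+](=O)[O-])cc1.[CH2:7]=[O:5]>>C[N:9]1[N:4]=[C:8](c2ccc([N+](=O)[O-])cc2)[O:5][CH2:7]1`. One molecule holds a chain of three atoms, N9, N4 and C8. N9 bears a methyl group and the formal negative charge. N4, its neighbour, bears the formal positive charge and no substituent. C8 is joined to N4 by a triple bond and bears a phenyl ring, and that ring carries a nitro group para to C8. The other molecule has two reacting atoms, C7 and O5, joined by a double bond; C7 bears two hydrogens and O5 bears nothing else. As drawn, from left to right, this step is a 1,3-dipolar cycloaddition of a nitrile imine to a carbonyl group. Two bonds form as drawn: C8-O5 joins the aryl-bearing carbon to the oxygen, and N9-C7 joins the methyl-bearing nitrogen to the carbon of the carbonyl group. On the right of the drawing, the atoms N9, N4, C8, O5 and C7 stand in one ring. O5-C7 drops to a single bond. C8-N4 is drawn triple on the left and double on the right, and N9-N4 is drawn single on both sides. N9 keeps its methyl group, the phenyl ring stays on C8, and the formal charges on N9 and N4 are gone from the drawing.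

The drawing leaves the energies open, and the calculation supplies them. Barriers are counted from the complex of the two partners; unless something else is named they are given in electronic energy, in the gas phase, at B3LYP-D3(BJ)/def2-SVP. Charges are IAO charges and bond orders are Wiberg bond orders in the IAO basis. Where on the path does the transition state lie? The transition state comes at 42% of the stretch of the path in which the bonds change. The atoms to look at there are C8 and O5, and N9 and C7. At 42% of the stretch of the path in which the bonds change the electronic energy at B3LYP-D3(BJ)/def2-SVP in the gas phase is 5.5 kcal/mol above the complex of the two partners, with C8-O5 at 2.21 Å (bond order 0.19), N9-C7 at 2.11 Å (0.33). How high is the barrier? The climb comes out as a 5.5 kcal/mol barrier in electronic energy above the complex of the two partners at B3LYP-D3(BJ)/def2-SVP in the gas phase. Beside it stands a 5.7 kcal/mol barrier in electronic energy above the complex of the two partners at ωB97M-V/def2-TZVP//B3LYP-D3(BJ)/def2-SVP in the gas phase. How far have the bond changes come at the transition state? Judged by how far the bond changes have come at the transition state, 24% on average (under 40% early, over 60% late), the transition state is early; the per cent of the stretch says where it lies on the way, which is another measure. The path runs in one stage. Then C8-O5 and N9-C7 are the bonds to look at again. At 74% of the stretch of the path in which the bonds change the electronic energy at B3LYP-D3(BJ)/def2-SVP in the gas phase is 10.2 kcal/mol below the complex of the two partners, with C8-O5 at 1.81 Å (bond order 0.64), N9-C7 at 1.75 Å (0.75). The point at 74% of that stretch is not the path's end: its energy stands 40.6 kcal/mol above the minimum at the product end of the path. The calculation gives a reaction energy of -50.8 kcal/mol in electronic energy between the minima at the two ends of the path at B3LYP-D3(BJ)/def2-SVP in the gas phase.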